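In the reactant `CS[C:2](=[S:7])[O:9][C@@H:4](C(F)(F)F)[CH3:6]`, C4 carries the trifluoromethyl group, a hydrogen and O9, and its neighbour C6 is a methyl carbon that bears H6. O9 links C4 to C2, which also carries the methylthio group and the thione sulfur S7. The step as drawn is `CS[C:2](=[S:7])[O:9][C@@H:4](C(F)(F)F)[CH3:6]>>CS[C:2]([SH:7])=[O:9].FC(F)(F)[CH:4]=[CH2:6]`. The step drawn here, read from left to right, is a Chugaev elimination. H6-S7 forms, while H6-C6 and C4-O9 break. C6-C4 rises to a double bond, O9-C2 rises to a double bond and C2-S7 drops to a single bond. At the transition state the reacting atoms form a ring of six atoms.

The forecaster reasoned that the trifluoromethyl group on C4 would disfavor any buildup of positive charge there. It reasoned that C4-O9 should then be reluctant to stretch, and that hydrogen transfer would lead. The forecaster concluded that H6-S7 would change before C4-O9 along the path. The forecaster thought that the hydrogen on the methyl group would have no extra acidity, and that the electron-poor C4 would raise the cost further. It judged that both features would push the barrier up. The forecaster pictured a central transition state with the ring partly formed and C4-O9 stretched but unbroken. It argued that the bond changes would be coupled through the same ring, so the path should run in one stage through a single transition state, with no intermediate.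

Unless something else is named, an energy here is an electronic energy at B3LYP-D3(BJ)/def2-SVP in the gas phase, and a barrier is counted from the minimum at the reactant end of the path. By bond order is meant the Wiberg bond order in the IAO basis. The atoms to follow are H6, S7, C6, C4 and O9. 3% into the stretch of the path in which the bonds change, the electronic energy at B3LYP-D3(BJ)/def2-SVP in the gas phase stands at 15.9 kcal/mol above the minimum at the reactant end of the path; H6-S7 is 2.19 Å long (bond order 0.06), H6-C6 is 1.09 Å long (0.89), C4-O9 is 1.54 Å long (0.85). Where does the transition state lie? The transition state lies at 54% of the stretch of the path in which the bonds change. Around H6 and O9, 54% into the stretch of the path in which the bonds change, the electronic energy at B3LYP-D3(BJ)/def2-SVP in the gas phase stands at 35.4 kcal/mol above the minimum at the reactant end of the path; H6-S7 is 1.76 Å long (bond order 0.36), H6-C6 is 1.26 Å long (0.56), C4-O9 is 2.03 Å long (0.33). The point at 54% of that stretch is not the path's end: its energy stands 31.6 kcal/mol above the minimum at the product end of the path. The calculation gives a reaction energy in electronic energy between the minima at the two ends of the path at B3LYP-D3(BJ)/def2-SVP in the gas phase that comes to 3.8 kcal/mol.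

How high is the barrier? The climb comes out as a 40.8 kcal/mol barrier in electronic energy above the minimum at the reactant end of the path at ωB97M-V/def2-TZVP//B3LYP-D3(BJ)/def2-SVP in the gas phase. Beside it stands a 35.4 kcal/mol barrier in electronic energy above the minimum at the reactant end of the path at B3LYP-D3(BJ)/def2-SVP in the gas phase. The blind forecast of 40.0 kcal/mol for the barrier in electronic energy above the minimum at the reactant end of the path at B3LYP-D3(BJ)/def2-SVP in the gas phase was 4.6 kcal/mol too high.

Do the three bonds change together or one after the other? H6-S7 reaches half of its change at 59% of the stretch of the path in which the bonds change; H6-C6 reaches half of its change at 58% of that stretch; C4-O9 reaches half of its change at 47% of that stretch. On the sequence, the blind forecast that H6-S7 would change before C4-O9 along the path is one that the numbers lean against: they put C4-O9 ahead, though not by enough on every measure for a firm call. For the place of the saddle point on the way, the blind forecast that the transition state would be central holds: the three forming and breaking bonds have made 47% of their change in bond order at the transition state, on average: by that measure (under 40% early, over 60% late) it is central; where it lies on the way, in per cent of the stretch, is another measure. The blind forecast that the path would run in one stage holds: the path runs in one stage.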